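`c1ccc([C:1]#[N+:8][S-:7])cc1.CC/[CH:3]=[CH:4]/C`

Two bonds have to be made in this reaction, C1-C3 and S7-C4, and the drawing shows none cut outright: `c1ccc([C:1]#[N+:8][S-:7])cc1.CC/[CH:3]=[CH:4]/C>>CC[C@H:3]1[C:1](c2ccccc2)=[N:8][S:7][C@@H:4]1C`. Now read the rest of the change off the structures. C3-C4 is drawn double on the left and drops to a single bond on the right. C1-N8 is drawn triple on the left and double on the right. S7 and C1 are the two ends of the chain C1, N8, S7, and they take hold of C4 and C3. On the left, N8 carries a positive formal charge and S7 a negative one; on the right, both charges are gone. So what do you get? A five-membered ring, where C1 keeps its phenyl group, C3 its ethyl group and C4 its methyl group. The step drawn here, read from left to right, is a 1,3-dipolar cycloaddition of a nitrile sulfide to an alkene.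

How high is the barrier of this step? Is it one number at all? From which starting point do you count it, and what happens to it when you change the method on the same structures?

Fix the convention first: what follows is electronic energy at ωB97M-V/def2-TZVP on geometries from B3LYP-D3(BJ)/def2-SVP in the gas phase, with each barrier counted from the separated molecules, wherever nothing else is named. On that count the step has a barrier that comes to 10.8 kcal/mol above the separated molecules, in electronic energy at ωB97M-V/def2-TZVP//B3LYP-D3(BJ)/def2-SVP in the gas phase.

Two partners can also start from the complex they form, the minimum at the reactant end of the path. Counted from there, the same saddle point carries a barrier that comes to 17.0 kcal/mol above the complex of the two partners, in electronic energy at ωB97M-V/def2-TZVP//B3LYP-D3(BJ)/def2-SVP in the gas phase.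

How far apart do the two zeros lie at the level of the geometries? Counted from the complex of the two partners the barrier in electronic energy at B3LYP-D3(BJ)/def2-SVP in the gas phase is 7.6 kcal/mol higher than counted from the separated molecules. The depth of the complex is no sharp number here: in a double-zeta basis close partners borrow each other's basis functions, and that lowers both the complex and the transition state by a few kcal/mol against the separated molecules.

Now leave the starting point alone and turn to the method. You keep the same structures and change only how their energies are worked out. What becomes of the barrier? Level after level on the same structures (the saddle point and the minima on both sides, from B3LYP-D3(BJ)/def2-SVP), the barrier in electronic energy above the separated molecules in the gas phase reads 5.9 kcal/mol at B3LYP-D3(BJ)/def2-SVP, 11.0 kcal/mol at M06-2X/6-311+G(d,p), 7.8 kcal/mol at PBE0-D3(BJ)/def2-TZVP, 9.8 kcal/mol at ωB97X-D/def2-SVP and 10.8 kcal/mol at ωB97M-V/def2-TZVP.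

Take each switch on its own, against the level of the geometries. In electronic energy in the gas phase, the change from B3LYP-D3(BJ)/def2-SVP to M06-2X/6-311+G(d,p)//B3LYP-D3(BJ)/def2-SVP raises the barrier, counted from the separated molecules, by 5.1 kcal/mol. Next, in electronic energy in the gas phase, the change from B3LYP-D3(BJ)/def2-SVP to PBE0-D3(BJ)/def2-TZVP//B3LYP-D3(BJ)/def2-SVP raises the barrier, counted from the separated molecules, by 1.9 kcal/mol. Then, in electronic energy in the gas phase, the change from B3LYP-D3(BJ)/def2-SVP to ωB97X-D/def2-SVP//B3LYP-D3(BJ)/def2-SVP raises the barrier, counted from the separated molecules, by 3.9 kcal/mol.

Where does the step lead, once the ring has closed? The step has a reaction energy that comes to -36.6 kcal/mol between the minima at the two ends of the path, in electronic energy at B3LYP-D3(BJ)/def2-SVP in the gas phase. The path has a reaction energy that comes to -46.0 kcal/mol between the minima at the two ends of the path, in electronic energy at ωB97M-V/def2-TZVP//B3LYP-D3(BJ)/def2-SVP in the gas phase.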